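Exam question: which bonds change when this nitrile oxide meets this alkene, and what barrier does the step have?

Read off `CC(=O)[C:7]#[N+:4][O-:1].C1CC([CH:5]=[CH2:3])C1>>CC(=O)[C:7]1=[N:4][O:1][C@H:5](C2CCC2)[CH2:3]1`, the groups at the reacting atoms are an acetyl group on C7 and a cyclobutyl ring on C5, while C3 is a methylene end.

As drawn, from left to right, this step is a 1,3-dipolar cycloaddition of a nitrile oxide to an alkene.

The nitrile oxide `CC(=O)[C:7]#[N+:4][O-:1]` offers a chain of three reacting atoms: C7, N4 and O1. C7 is joined to the carbonyl carbon of the acetyl group and, by a triple bond, to N4. It carries no hydrogen. N4 bears the formal positive charge and O1 the formal negative charge.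

The alkene `[CH2:3]=[CH:5]C1CCC1` is a cyclobutane with a vinyl group. Its ring of four carbons is joined to C5, which carries one hydrogen and a double bond to C3. C3 carries two hydrogens.

Two bonds form in this step. C7-C3 is a new bond, and it joins the carbon end of the chain to the methylene end of the alkene. O1-C5 is a new bond, and it joins the oxygen end of the chain to the carbon that bears the cyclobutyl ring. C7-N4 drops to a double bond. C3-C5 drops to a single bond. N4 and O1 remain joined as drawn. The acetyl group and the cyclobutyl ring appear in the product as they stand in the reactants.

The product `CC(=O)[C:7]1=[N:4][O:1][C@H:5](C2CCC2)[CH2:3]1` holds a new five-membered ring made up of C7, N4, O1, C5 and C3. The formal charges on N4 and O1 are gone. In this ring C7 bears the acetyl group, C5 is a stereocentre with the cyclobutyl ring and one hydrogen, and C3 is a methylene group between C5 and C7.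

Counted from the separated molecules; in this class two molecules meet at the saddle point; all at B3LYP-D3(BJ)/def2-SVP, geometries and harmonic frequencies too, as ideal gases at 298.15 K and 1 atm each.

Added here are the changes in zero-point energy and thermal enthalpy and the entropy term, which is minus the temperature times the change in entropy.

This reaction's barrier: 3.7 kcal/mol in electronic energy, 16.2 kcal/mol in free energy; the correction is +12.5 kcal/mol.

The entropy term alone comes to +12.2 kcal/mol: at the saddle point two molecules move as one unit, and free motion has turned into vibration.

1,460 reactions counted for the class: a median correction of +13.2 kcal/mol, four in five between +11.6 kcal/mol and +14.5 kcal/mol; here it lies inside that range.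

For a further reaction of the class: its electronic barrier plus 13.2 kcal/mol, margin 1.6 kcal/mol: enough in at least four of five counted reactions.

Here: 3.7 kcal/mol plus 13.2 kcal/mol makes 16.9 kcal/mol, against 16.2 kcal/mol computed: 0.7 kcal/mol apart, inside the margin.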